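`C/[CH:8]=[CH:4]/[CH:1]=[CH2:5].COC(=O)[CH:2]=[CH2:7]>>COC(=O)[C@@H:2]1[C@@H:8](C)[CH:4]=[CH:1][CH2:5][CH2:7]1`

`C/[CH:8]=[CH:4]/[CH:1]=[CH2:5].O=[N+]([O-])[CH:2]=[CH2:7]>>C[C@@H:8]1[CH:4]=[CH:1][CH2:5][CH2:7][C@H:2]1[N+](=O)[O-]`

Read from left to right, both reactions drawn here are of one class: each is a Diels-Alder reaction.

Swap one group and that's the whole difference: the methoxycarbonyl member has a methoxycarbonyl group on C2, and the nitro member has a nitro group there. Both share the same diene, a chain of five carbons running C5, C1, C4, C8, with a methyl group on C8 as the fifth. Its double bonds are C5-C1 and C4-C8, with C1-C4 single between them, and C5 is a bare methylene end. The dienophile is methyl acrylate in the methoxycarbonyl member and nitroethene in the nitro member. In each, C2 is double-bonded to C7, a methylene end with no substituent.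

Two bonds form, in both reactions alike: C5-C7 and C8-C2. C5-C1, C4-C8 and C7-C2 each drop to a single bond, and C1-C4 rises to a double bond. The changed group sits directly on a reacting atom: C2 is one end of the new bond C8-C2. The group's own atoms take part in none of these bond changes.

The products are cyclohexenes: a ring of six carbons, C2, C8, C4, C1, C5, C7, with its double bond at C1-C4. The ring carries the methyl group on C8 and, on the neighbouring C2, the methoxycarbonyl group in one product and the nitro group in the other.

Every barrier below is computed at B3LYP-D3(BJ)/def2-SVP in the gas phase; the geometries come from B3LYP-D3(BJ)/def2-SVP for both kinds of energy, the harmonic frequencies from the same level; no lower barrier is named where the two lie within 1.0 kcal/mol; a barrier means, for both members, the height above the separated molecules; for the free energies every molecule counts as an ideal gas at 1 atm and 298.15 K; the free energy, unlike the electronic energy, counts that two separate molecules give up free motion to reach one saddle point.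

The methoxycarbonyl member comes to a barrier of 9.0 kcal/mol in electronic energy, the nitro member to one of 5.3 kcal/mol; the gap is 3.7 kcal/mol, and the lower barrier is the nitro member's.

In free energy the calculation gives 24.4 kcal/mol for the methoxycarbonyl member and 21.1 kcal/mol for the nitro member; the nitro member's is the lower by 3.3 kcal/mol.

From electronic energy to free energy the methoxycarbonyl member's barrier moves by +15.4 kcal/mol and the nitro member's by +15.8 kcal/mol; taken as the nitro member's barrier less the methoxycarbonyl member's, the gap is -3.7 kcal/mol in electronic energy and -3.3 kcal/mol in free energy, a move of 0.4 kcal/mol.

With 3,505 pairs of 3,749 reactions of this class counted, the sizes of the moves have these medians: 15.0 kcal/mol for a barrier, 0.3 kcal/mol for a gap; for eight of ten gaps the move is 0.7 kcal/mol or less; where the gap is called in electronic energy, in 2,051 pairs, the order holds in free energy in 1,832, turns in 1 and is too close to call in 218; the count holds this pair too.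

If a further pair of this class is in question, the gap in electronic energy stands for the gap in free energy, give or take 0.7 kcal/mol in eight cases of ten; a single barrier is another matter: its median move, 15.0 kcal/mol, is at least twice the gap's, 0.3 kcal/mol; what is counted is how the change of the kind of energy carries through a pair, not the error of the harmonic treatment.

For this pair the gap's move is 0.4 kcal/mol: within the 0.7 kcal/mol of eight in ten; the nitro member has the lower barrier in electronic energy and in free energy alike: the order holds.

How often such an estimate holds was counted on some computed cases of the class; for further cases it may hold less often.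

Outside that comparison, on the same geometries, the more reliable ωB97M-V/def2-TZVP gives electronic barriers of 16.5 kcal/mol for the methoxycarbonyl member and 13.6 kcal/mol for the nitro member.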